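Notes for later, one cycloaddition step. Start at the reactant end of the path, before any bond has started to change. Two separate molecules stand there, and the whole step as drawn is `O=c1o[cH:6][cH:3][c:2](-c2ccccc2)[cH:7]1.OC[C:9]#[CH:8]>>O=C1O[C@H:6]2[CH:3]=[C:2](c3ccccc3)[C@@H:7]1[C:9](CO)=[CH:8]2`. The left-hand ring is the pyrone `O=c1cc(-c2ccccc2)cco1`, and its partner is `C#CCO`, a terminal alkyne carrying a hydroxymethyl group. The step drawn here, read from left to right, is a Diels-Alder reaction of a 2-pyrone with an alkyne.

Walk round the pyrone from its carbonyl carbon. The ring oxygen comes next, then C6, C3, C2 and C7, and C7 closes back onto the carbonyl carbon: six ring atoms, five of them carbon. The four labelled carbons are the diene, with double bonds drawn at C3-C6 and C7-C2. Now the groups. C6 has one hydrogen and sits directly on the ring oxygen. C3 has one hydrogen. C2 carries the phenyl group and has no hydrogen. C7 has one hydrogen and stands between the carbonyl carbon and the phenyl-bearing C2. On the alkyne, C9 is the internal carbon and bears the hydroxymethyl group, while C8 is the terminal carbon and bears one hydrogen.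

Two bonds form, C7-C9 and C6-C8. C7-C9 ties the diene end beside the carbonyl carbon to the alkyne carbon with the hydroxymethyl group. C6-C8 ties the diene end on the ring oxygen to the alkyne carbon with the hydrogen. No bond breaks in this step as drawn. C3-C6 drops to a single bond, and so does C7-C2. C2-C3 rises to a double bond. C9-C8 goes from a triple bond to a double bond.

The product is a bridged bicycle with C6 and C7 as bridgeheads, each still holding its hydrogen. Three bridges of two atoms run between them: the ring oxygen with the carbonyl carbon, C3 with C2, and C8 with C9. Each pair of bridges makes a six-membered ring. The phenyl group stays on C2 and the hydroxymethyl group stays on C9, and both of those alkene carbons are bonded to C7. C8 keeps its hydrogen, and so does C3.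

How far a bond has come means the share that it has made of its change in Wiberg bond order between the path's two ends; energies are electronic, at B3LYP-D3(BJ)/def2-SVP, in the gas phase, counted from the complex of the two partners. 23.0 kcal/mol up to the saddle point, -34.7 kcal/mol from end to end of the path. The saddle point in numbers: C7-C9 2.31 Å (bond order 0.29) and C6-C8 2.15 Å (bond order 0.37). There the two forming bonds have come 33% of their way on the mean; in its class, 157 steps computed alike, the median is 33% and eight of ten lie between 31% and 35%: this step lies inside that span. Halved at the median of their reaction energies, -31.9 kcal/mol, these steps show a median of 32% at the saddle points of the more downhill half and of 34% in the other half: in this class the bonds have come less far at the saddle points of the more downhill steps; this step is of the more downhill half. Beside two other classes computed alike, from the most downhill on, each with its median reaction energy and the median of how far the bonds have come at its saddle points: 70 steps of the kind a diimide reduction of an alkyne: -89.3 kcal/mol, 15%; this step's own class, 157 steps: -31.9 kcal/mol, 33%; 138 steps of the kind a [1,5]-sigmatropic shift of an acyl group around a cyclopentadiene ring: -1.4 kcal/mol, 50%. Eight of ten or more of the steps of this step's class keep within 2 points of its median; allow for as much on a next step of the class; less far the more downhill that next step is.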